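The methoxy member: `CO[CH2:3]/[CH:7]=[CH:5]\[CH:4]=[CH2:9]>>CO/[CH:3]=[CH:7]/[CH:5]=[CH:4]\[CH3:9]`. The trifluoromethyl member: `FC(F)(F)[CH2:3]/[CH:7]=[CH:5]\[CH:4]=[CH2:9]>>FC(F)(F)/[CH:3]=[CH:7]/[CH:5]=[CH:4]\[CH3:9]`. The pair shown is made of two reactions of a single class: from left to right as drawn, a [1,5]-sigmatropic hydrogen shift each time.

A single group separates the two reactions: the methoxy member carries a methoxy group on C3, and the trifluoromethyl member carries a trifluoromethyl group on that carbon. On the left-hand side of each reaction stands an open-chain diene, with C3 as its saturated carbon, bearing the group and H3, and C9 as its methylene end. On the right-hand side stands a diene of the same atoms, with C3 now a double-bonded carbon and C9 a methyl end carrying H3. In both members H3-C9 forms and H3-C3 breaks; C3-C7 rises to a double bond, C5-C4 rises to a double bond, C7-C5 drops to a single bond and C4-C9 drops to a single bond. On each side the changed group is bonded directly to C3, an atom whose bonds change, and C9 stands at the opposite end of the chain.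

Neither the level nor the medium changes: each number is a reaction energy at B3LYP-D3(BJ)/def2-SVP in the gas phase; reactants and products keep the structures optimised at B3LYP-D3(BJ)/def2-SVP, where their harmonic frequencies are computed as well; lower means further towards the negative; at 1.0 kcal/mol or less apart, two reaction energies are too close to call; right-hand side less left-hand side, taken between the reactant and the product, each at its lowest located minimum: that is either member's reaction energy; free energy is meant at 298.15 K, with each molecule as an ideal gas at 1 atm. For the reaction energy in electronic energy the calculation returns -9.4 kcal/mol for the methoxy member and -1.2 kcal/mol for the trifluoromethyl member, so that the methoxy member lies 8.2 kcal/mol lower. In free energy the reaction energy of the methoxy member is -9.1 kcal/mol and that of the trifluoromethyl member -1.3 kcal/mol; the difference comes to 7.8 kcal/mol, and the lower value belongs to the methoxy member. On paper, the trifluoromethyl member's reaction forwards and the methoxy member's backwards add up to an exchange, whose energy is the trifluoromethyl member's reaction energy less the methoxy member's. The step from electronic energy to free energy changes the reaction energy of the methoxy member by +0.3 kcal/mol and that of the trifluoromethyl member by -0.1 kcal/mol; the difference reads +8.2 kcal/mol in electronic energy and +7.8 kcal/mol in free energy and so changes by 0.4 kcal/mol. The count for this class covers 146 pairs built from 105 reactions: by size, reaction energies shift by 0.4 kcal/mol in the median and differences change by 0.4 kcal/mol; eight in ten differences change by no more than 0.8 kcal/mol; a lower member is named in electronic energy in 81 pairs; in free energy that member stays lower in 66, gives way in none, and the call is too close in 15; that count includes this pair. In the case of one more pair from this class, take the difference in free energy to be its value in electronic energy: within 0.8 kcal/mol of that value eight times out of ten; in 66 of the 81 ranked pairs the lower member stays the same; here the difference is no steadier than a single reaction energy, whose median shift is 0.4 kcal/mol against 0.4 kcal/mol; the counts compare one setting with the other and give no verdict on the harmonic treatment. This pair's own difference changes by 0.4 kcal/mol between the two settings, within the rule's 0.8 kcal/mol; the ranking is the same both times: the methoxy member lies lower in electronic energy and in free energy.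

How often such an estimate holds was counted on some computed cases of the class; for further cases it may hold less often.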